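`CS[C:9](=[S:4])[O:1][C@@H:2](C(F)(F)F)[CH3:6]>>CS[C:9]([SH:4])=[O:1].FC(F)(F)[CH:2]=[CH2:6]`

`CS[C:9](=[S:4])[O:1][C@@H:2](C(C)(C)C)[CH3:6]>>CS[C:9]([SH:4])=[O:1].CC(C)(C)[CH:2]=[CH2:6]`

Taken from left to right as drawn, each of the two reactions is a Chugaev elimination.

The single change between the two structures is one group on C2: the trifluoromethyl member carries a trifluoromethyl group there, the tert-butyl member a tert-butyl group. On the left-hand side of each member stands one molecule. In it, C9 carries a methylsulfanyl group, a double bond to S4 and a single bond to O1; O1 is joined to C2, and C2 also bears one hydrogen and the methyl carbon C6, which holds H6. On the right-hand side stand two molecules. In one of them, C9 has a double bond to O1 and a single bond to S4, and S4 holds the former H6. The other is an alkene built on C2 and C6. In both members the H6-S4 bond is new, while H6-C6 and C2-O1 are lost. C6-C2 rises to a double bond, O1-C9 rises to a double bond, and C9-S4 drops to a single bond. The varied group sits directly on C2 on both sides: on the left-hand side C2 is the carbon that holds O1, and on the right-hand side it is the alkene carbon double-bonded to C6.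

One definition serves both members: right-hand side less left-hand side, taken between the separate, relaxed molecules of the two sides; the reaction energies compared come from the single level B3LYP-D3(BJ)/def2-SVP, for the gas phase; two reaction energies within 1.0 kcal/mol of each other are too close to call; otherwise the more negative one is named as the lower; reactants and products keep the structures optimised at B3LYP-D3(BJ)/def2-SVP, where their harmonic frequencies are computed as well; free energy is meant at 298.15 K, with each molecule as an ideal gas at 1 atm; two product molecules have more free motion than the one reactant had, and only the free energy counts that gain of entropy. In electronic energy the trifluoromethyl member shows a reaction energy of 17.1 kcal/mol, the tert-butyl member one of 14.6 kcal/mol: a difference of 2.5 kcal/mol, and the tert-butyl member lies lower. Taken in free energy, the reaction energy is -0.4 kcal/mol in the trifluoromethyl member's case and -3.1 kcal/mol in the tert-butyl member's; the difference comes to 2.7 kcal/mol, and the lower value belongs to the tert-butyl member. The difference, the tert-butyl member's reaction energy less the trifluoromethyl member's, is what a formal exchange would cost or give: the tert-butyl member's reaction forwards together with the trifluoromethyl member's backwards. As the kind of energy changes, the trifluoromethyl member's reaction energy shifts by -17.5 kcal/mol, the tert-butyl member's by -17.7 kcal/mol: the difference goes from -2.5 kcal/mol to -2.7 kcal/mol, a change of 0.2 kcal/mol. For 124 counted pairs from 141 reactions of the class, the median sizes are 18.4 kcal/mol for the shift of a reaction energy and 0.6 kcal/mol for the change of a difference; in eight pairs out of ten the change stays at 1.0 kcal/mol or less; ranking is possible in electronic energy for 96 pairs: in free energy the ranking comes out the same in 85, opposite in none, too close to call in 11; the pairs counted for the class include this pair. On a further pair from this class, no correction is applied: the difference in electronic energy is taken over in free energy, and eight times out of ten that misses by 1.0 kcal/mol or less; the lower member stays the lower in 85 of 96 pairs that can be ranked; single reaction energies are shifted at least twice as much, 18.4 kcal/mol against 0.6 kcal/mol in the median; agreement between the two settings is counted; the accuracy of the harmonic treatment is a separate matter. Held against that rule, this pair's difference changes by 0.2 kcal/mol, within the rule's 1.0 kcal/mol; and the tert-butyl member keeps the lower reaction energy from electronic energy to free energy.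

How often such an estimate holds was counted on some computed cases of the class; for further cases it may hold less often.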